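Which bonds change when this nitrone takes up this alkyne, and how high is the barrier?

Let us take it from the structures as drawn: `COc1ccc(/[CH:3]=[N+:6](/C)[O-:1])cc1.C[C:8]#[CH:9]>>COc1ccc([C@@H:3]2[N:6](C)[O:1][CH:9]=[C:8]2C)cc1`.

As drawn, from left to right, this step is a 1,3-dipolar cycloaddition of a nitrone to an alkyne.

Look at the nitrone and begin at its carbon end. C3 carries one hydrogen and an aryl group: a benzene ring joined directly to C3, with a methoxy group at the ring position opposite that link. C3 is doubly bonded to N6. N6 carries a methyl group and O1, and the formal charges sit on these two atoms: plus on N6, minus on O1. The chain C3, N6, O1 is the reacting part of this molecule. The aryl group and the methyl group on nitrogen stand outside it and are the same on both sides of the arrow.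

The other molecule is propyne. Its triple bond joins C8 and C9, and the two ends differ: C8 carries a methyl group, and C9 carries a hydrogen.

Now pair up the ends. Two bonds form. C3-C8 links the carbon of the nitrone to the alkyne carbon with the methyl group, and O1-C9 links the oxygen to the alkyne carbon with the hydrogen. No bond breaks, and every atom of both molecules is found in the product. C3-N6 drops to a single bond. C8-C9, a triple bond on the left of the arrow, is a double bond on the right.

What is new in the product is a ring of five atoms, C3, N6, O1, C9 and C8, which holds a carbon-carbon double bond and bears no formal charges. C3 now bears four different neighbours, the hydrogen, the aryl group, N6 and C8, and is drawn as a stereocentre.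

Both barriers count from the separated molecules, at B3LYP-D3(BJ)/def2-SVP, with geometries and harmonic frequencies of that level, as ideal gases at 298.15 K and 1 atm each; in this class two molecules meet at the saddle point.

Added here are the changes in zero-point energy and thermal enthalpy and the entropy term, which is minus the temperature times the change in entropy.

The barrier goes from 13.9 kcal/mol in electronic energy to 26.7 kcal/mol in free energy: by +12.8 kcal/mol.

By itself the entropy term is +12.3 kcal/mol: two molecules that moved freely are one unit at the saddle point, and that motion is now vibration.

201 reactions counted for the class: a median correction of +13.1 kcal/mol, four in five between +12.0 kcal/mol and +14.2 kcal/mol; here it lies inside that range.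

What to try on a further reaction of the class: add 13.1 kcal/mol, allow a margin of 1.1 kcal/mol; at least four cases in five stayed inside that.

13.9 kcal/mol plus 13.1 kcal/mol makes 27.0 kcal/mol; computed: 26.7 kcal/mol; the gap, 0.3 kcal/mol, lies inside the margin.

How often such an estimate holds was counted on some computed cases of the class; for further cases it may hold less often.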